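If you exchange one group on a boron atom, what happens to the barrier for that boron's move from carbon to nitrogen?

Begin with the 4-nitrophenyl member: `C[B:9](c1ccc([N+](=O)[O-])cc1)[CH2:4][C:7]#[N:1]>>C[B:9](c1ccc([N+](=O)[O-])cc1)[N:1]=[C:7]=[CH2:4]`. Read the left side and you see B9 holding a methyl group, the 4-nitrophenyl group and C4, and C4 carries the cyano group, C7 and N1. Now read the right side. In the same step, B9-N1 forms and B9-C4 breaks, and double bonds link C4 to C7 and C7 to N1.

The tert-butyl member, `C[B:9]([CH2:4][C:7]#[N:1])C(C)(C)C`, has a tert-butyl group in place of the 4-nitrophenyl group. Where does the exchanged group sit? Directly on B9, the atom that gains one bond and loses another. That leaves you three questions. Does the barrier move? Do the two bonds on B9 look different at the saddle point? Where does each step end?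

Before any energy, one convention: what follows is electronic energy at ωB97M-V/def2-TZVP on geometries from B3LYP-D3(BJ)/def2-SVP in the gas phase, with each barrier counted from the reactant at its lowest located minimum, wherever nothing else is named. Take the barrier now. In the calculation, from the 4-nitrophenyl member to the tert-butyl member the barrier in electronic energy above the reactant at its lowest located minimum at ωB97M-V/def2-TZVP//B3LYP-D3(BJ)/def2-SVP in the gas phase goes up by 1.7 kcal/mol, from 25.0 kcal/mol to 26.7 kcal/mol.

Next come the two saddle points, and for these you need one definition: by bond order is meant the Wiberg bond order in the IAO basis, at B3LYP-D3(BJ)/def2-SVP. Start with the breaking bond, B9-C4. How long is it in each member? The optimised structures answer that B9-C4 at the transition state of the tert-butyl member, 2.11 Å, is longer than that bond at the transition state of the 4-nitrophenyl member, 2.07 Å.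

Now put both bonds on B9 in view. The 4-nitrophenyl member shows lengths of 1.69 Å for B9-N1 and 2.07 Å for B9-C4 at the transition state of the 4-nitrophenyl member, and the tert-butyl member shows lengths of 1.69 Å for B9-N1 and 2.11 Å for B9-C4 at the transition state of the tert-butyl member. What about the forming bond and the balance between the two? The two members are about the same in the B9-N1 distance, the mean share of their change in bond order that the two forming and breaking bonds have made and the synchronicity, all at the transition state. And the place of the saddle point on the path? The transition state is central in both members.

Where does each step end? At the close of the path stand the two products, and the reaction energy in electronic energy between the reactant and the product, each at its lowest located minimum at ωB97M-V/def2-TZVP//B3LYP-D3(BJ)/def2-SVP in the gas phase for the 4-nitrophenyl member, -1.8 kcal/mol, is lower than that for the tert-butyl member, 0.5 kcal/mol.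

Finally, set the geometry calculation's own barriers beside the ones you began with: the barrier in electronic energy above the reactant at its lowest located minimum at B3LYP-D3(BJ)/def2-SVP in the gas phase for the 4-nitrophenyl member, 25.4 kcal/mol, is lower than that for the tert-butyl member, 26.6 kcal/mol.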